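`C[C:9](/[CH:7]=[CH:2]/c1cccc(C#N)c1)=[N+:1]=[N-:5]`

The reacting chain runs through five atoms. C9 carries a methyl group and is bound to the diazo unit, whose central atom N1 bears a formal positive charge and whose end atom N5 bears a formal negative one. On its other side C9 is bound to C7, which carries a hydrogen and is doubly bound to C2. C2 carries a hydrogen and a phenyl ring with a cyano group in the meta position. The step as drawn is `C[C:9](/[CH:7]=[CH:2]/c1cccc(C#N)c1)=[N+:1]=[N-:5]>>C[C:9]1=[CH:7][C@@H:2](c2cccc(C#N)c2)[N:5]=[N:1]1`. As drawn, from left to right, this step is a 1,5-electrocyclisation of a vinyldiazo compound to a 3H-pyrazole. The two ends of the chain meet: C2-N5 forms. In the same step, C2-C7 and N1-C9 drop to single bonds and C7-C9 rises to a double bond. The product holds a five-membered ring with two adjacent nitrogens.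

How high is the barrier to this closure? One saddle point can be quoted as several numbers, so which kind of energy does a given number belong to, and which level of theory? How far does the value move from one choice to the next?

Unless the sentence names something else, read every energy as electronic energy at ωB97M-V/def2-TZVP on geometries from B3LYP-D3(BJ)/def2-SVP in the gas phase and every barrier as measured from the minimum at the reactant end of the path. On that footing the closure needs a 22.6 kcal/mol barrier above the minimum at the reactant end of the path, in electronic energy at ωB97M-V/def2-TZVP//B3LYP-D3(BJ)/def2-SVP in the gas phase. Bare electronic energy is where the ladder starts. The next rung is a 21.7 kcal/mol barrier above the minimum at the reactant end of the path, in electronic energy with zero-point energy at ωB97M-V/def2-TZVP//B3LYP-D3(BJ)/def2-SVP in the gas phase. Enthalpy comes out as a 21.0 kcal/mol barrier above the minimum at the reactant end of the path, in enthalpy at ωB97M-V/def2-TZVP//B3LYP-D3(BJ)/def2-SVP in the gas phase. Alongside this figure, at B3LYP-D3(BJ)/def2-SVP in the gas phase, enthalpy in place of electronic energy lowers the barrier, counted from the minimum at the reactant end of the path, by 1.6 kcal/mol.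

The free energy of activation is the free-energy difference between the saddle point and the starting minimum, the quantity that enters the rate constant in transition state theory. The harmonic treatment yields a 23.5 kcal/mol barrier above the minimum at the reactant end of the path, in free energy (harmonic, 1 atm) at ωB97M-V/def2-TZVP//B3LYP-D3(BJ)/def2-SVP in the gas phase, and a change of standard state yields a 23.5 kcal/mol barrier above the minimum at the reactant end of the path, in free energy (harmonic, 1 M) at ωB97M-V/def2-TZVP//B3LYP-D3(BJ)/def2-SVP in the gas phase. The low modes come next, with a 22.8 kcal/mol barrier above the minimum at the reactant end of the path, in free energy (low modes after Grimme, 1 atm) at ωB97M-V/def2-TZVP//B3LYP-D3(BJ)/def2-SVP in the gas phase. The same treatment at the other standard state yields a 22.8 kcal/mol barrier above the minimum at the reactant end of the path, in free energy (low modes after Grimme, 1 M) at ωB97M-V/def2-TZVP//B3LYP-D3(BJ)/def2-SVP in the gas phase. Alongside this figure, at B3LYP-D3(BJ)/def2-SVP in the gas phase, free energy (low modes after Grimme, 1 M) in place of electronic energy moves the barrier, counted from the minimum at the reactant end of the path, by 0.2 kcal/mol: the two values count as about the same.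

The structures can stay fixed while the method of the single-point energy changes. One set of structures, the saddle point and the minima on both sides as optimised at B3LYP-D3(BJ)/def2-SVP, gives a barrier in electronic energy above the minimum at the reactant end of the path in the gas phase of 22.3 kcal/mol at B3LYP-D3(BJ)/def2-SVP, 21.8 kcal/mol at B3LYP-D3(BJ)/def2-TZVP, 25.8 kcal/mol at M06-2X/def2-TZVP, 22.5 kcal/mol at PBE0-D3(BJ)/def2-SVP and 22.6 kcal/mol at ωB97M-V/def2-TZVP. Taken one at a time, in electronic energy in the gas phase, the change from B3LYP-D3(BJ)/def2-SVP to B3LYP-D3(BJ)/def2-TZVP//B3LYP-D3(BJ)/def2-SVP moves the barrier, counted from the minimum at the reactant end of the path, by 0.5 kcal/mol: the two values count as about the same. Next, in electronic energy in the gas phase, the change from B3LYP-D3(BJ)/def2-SVP to M06-2X/def2-TZVP//B3LYP-D3(BJ)/def2-SVP raises the barrier, counted from the minimum at the reactant end of the path, by 3.5 kcal/mol. Finally, in electronic energy in the gas phase, the change from B3LYP-D3(BJ)/def2-SVP to PBE0-D3(BJ)/def2-SVP//B3LYP-D3(BJ)/def2-SVP moves the barrier, counted from the minimum at the reactant end of the path, by 0.2 kcal/mol: the two values count as about the same.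

The step ends in a -2.0 kcal/mol reaction energy between the minima at the two ends of the path, in electronic energy at B3LYP-D3(BJ)/def2-SVP in the gas phase. The closure also shows a -12.4 kcal/mol reaction energy between the minima at the two ends of the path, in electronic energy at ωB97M-V/def2-TZVP//B3LYP-D3(BJ)/def2-SVP in the gas phase.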